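We put the reaction on the board as drawn: `CO[c:7]1[cH:1][cH:2]o[cH:8]1.COC(=O)[CH:9]=[O:5]>>COC(=O)[C@H:9]1[C@@H:8]2O[C@@H:2]([CH:1]=[C:7]2OC)[O:5]1`. Which of the two new bonds has come furthest at the transition state, the one from the aldehyde carbon of the glyoxylate to the ring carbon next to the methoxy-bearing carbon of the furan, or the one from the aldehyde oxygen to the other carbon beside the ring oxygen?

The one partner is a furan with a methoxy group, `CO[c:7]1[cH:1][cH:2]o[cH:8]1`, the other an aldehyde that carries a methyl ester group, `COC(=O)[CH:9]=[O:5]`; the product `COC(=O)[C@H:9]1[C@@H:8]2O[C@@H:2]([CH:1]=[C:7]2OC)[O:5]1` is an oxygen-bridged bicycle. C8-C9 forms and C2-O5 forms. For the furan and the aldehyde, the reactant end of the path is one complex in which the two partners lie side by side.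

In the order reactant end of the path, transition state, product end, the bonds that change have these Wiberg orders (IAO basis, at B3LYP-D3(BJ)/def2-SVP): C8-C9 0.04, 0.59, 0.91; C2-O5 0.02, 0.37, 0.89; C7-C1 1.23, 1.49, 1.73; C8-C7 1.49, 1.13, 0.97; C1-C2 1.59, 1.28, 1.00; C9-O5 1.91, 1.34, 0.98.

C8 is the furan carbon between the ring oxygen and the methoxy-bearing carbon, C9 is the aldehyde carbon beside the ester group, and among the bonds that form or break the one furthest along at the transition state is C8-C9, which forms, at 63% of its change in bond order; the one least far along is C2-O5, which forms, at 40%. A synchronicity of 1 would mean that the bonds that form or break (C8-C9 and C2-O5) have all gone through the same share of their change in bond order at the transition state; it is 0.78, and the bonds that only change their order are not counted in it.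

The IAO charges on the labelled atoms, at B3LYP-D3(BJ)/def2-SVP, in e, again at the reactant end of the path, the transition state and the product end: C8 -0.06, 0.02, 0.07; C7 0.16, 0.22, 0.19; C1 -0.25, -0.25, -0.28; C2 0.05, 0.19, 0.26; C9 0.20, 0.08, 0.03; O5 -0.34, -0.48, -0.40.

O5 is the aldehyde oxygen, drawn with a double bond to C9, and the calculation finds that the two largest shifts toward negative charge among the labelled atoms on the way to the transition state are O5's and C9's: 0.14 e and 0.12 e. C2 is the furan carbon that sits between the ring oxygen and an unsubstituted ring carbon, and in the product it is bonded to two oxygen atoms; among the labelled atoms C2 has become more positive by 0.14 e on the way to the transition state, more than any other.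

The Wiberg orders of an atom's own changing bonds, summed at the reactant end of the path, then at the transition state, then at the product end: O5 (C2-O5 and C9-O5): 1.93, 1.71, 1.87, with its lowest value at the transition state; C9 (C8-C9 and C9-O5): 1.95, 1.93, 1.89, with less than 0.10 between the three; C2 (C2-O5 and C1-C2): 1.61, 1.65, 1.89, with a value at the transition state that is neither its lowest nor its highest by as much as 0.10.

For the ring of six reacting atoms, in its endo shape, we get a barrier of 9.6 kcal/mol in electronic energy above the separated molecules at ωB97M-V/def2-TZVP//B3LYP-D3(BJ)/def2-SVP in the gas phase.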